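In `C[c:3]1o[o:6][c:9](=[O:4])[c:7]1N` the drawn molecule is a five-membered ring that holds two neighbouring oxygen atoms. C3, C7, C9 and O6 are members of it. C3 bears a methyl group and is bonded to the ring oxygen that carries no label. C7, next to C3, bears the amino group. C9 sits between C7 and O6 and carries the carbonyl oxygen O4 outside the ring. O6 is thus joined to C9 on one side and to the other ring oxygen on the other side.

The product `C[C:3]1([C:7](N)=[C:9]=[O:4])O[O:6]1` keeps the oxygen-oxygen bond but places it in a three-membered ring. For that to happen C3-O6 forms and C9-O6 breaks. C3 then holds both oxygen atoms, its methyl group and C7. The drawn product also shows that C3-C7 drops to a single bond, while C9-C7 rises to a double bond, which leaves C9 doubly bonded to C7 and to O4 in an open chain. At the saddle point the reacting atoms form a ring of four atoms, namely C3, C7, C9 and O6.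

The saddle point and the minima on both sides of it were optimised at B3LYP-D3(BJ)/def2-SVP, and every other level named below is a single point on those structures. How high is the climb to this saddle point? By how much does that number move when the level is changed? What lies at the product end of the path?

As a convention, energies are given in electronic energy at B3LYP-D3(BJ)/def2-SVP in the gas phase, unless something else is named, and a barrier is counted from the minimum at the reactant end of the path. For the climb the calculation finds a barrier of 73.2 kcal/mol in electronic energy above the minimum at the reactant end of the path at B3LYP-D3(BJ)/def2-SVP in the gas phase. The product end is described by a reaction energy of 48.3 kcal/mol in electronic energy between the minima at the two ends of the path at B3LYP-D3(BJ)/def2-SVP in the gas phase.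

The next level in the series yields a barrier of 76.0 kcal/mol in electronic energy above the minimum at the reactant end of the path at M06-2X/def2-TZVP//B3LYP-D3(BJ)/def2-SVP in the gas phase. Set against the level of the geometry, going from B3LYP-D3(BJ)/def2-SVP to M06-2X/def2-TZVP//B3LYP-D3(BJ)/def2-SVP, in electronic energy in the gas phase, raises the barrier, counted from the minimum at the reactant end of the path, by 2.8 kcal/mol. The accompanying value for the two ends is a reaction energy of 43.6 kcal/mol in electronic energy between the minima at the two ends of the path at M06-2X/def2-TZVP//B3LYP-D3(BJ)/def2-SVP in the gas phase.

The remaining level returns a barrier of 72.7 kcal/mol in electronic energy above the minimum at the reactant end of the path at ωB97M-V/def2-TZVP//B3LYP-D3(BJ)/def2-SVP in the gas phase, and for the whole step it has a reaction energy of 44.3 kcal/mol in electronic energy between the minima at the two ends of the path at ωB97M-V/def2-TZVP//B3LYP-D3(BJ)/def2-SVP in the gas phase. For this saddle point, going from B3LYP-D3(BJ)/def2-SVP to ωB97M-V/def2-TZVP//B3LYP-D3(BJ)/def2-SVP, in electronic energy in the gas phase, moves the barrier, counted from the minimum at the reactant end of the path, by 0.5 kcal/mol, which counts as about the same.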